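Bonds to make in `c1csc([C:5]#[N+:4][O-:1])c1.O=C/[CH:7]=[CH:9]/c1ccco1>>O=C[C@@H:7]1[C:5](c2cccs2)=[N:4][O:1][C@H:9]1c1ccco1`: C5-C7 and O1-C9. No bond breaks as drawn. C7-C9 drops to a single bond, and C5-N4 is drawn triple on the left and double on the right. Reading the substituents off the drawing: C5 carries the thiophene ring and is bonded to N4, and N4 is bonded to O1. C7 carries the aldehyde group and C9 carries the furan ring. On the left, O1 bears the formal negative charge and N4 the formal positive one; on the right, both are neutral. The new ring in the drawn product holds C7, C5, N4, O1 and C9, five atoms in all.

The step drawn here, read from left to right, is a 1,3-dipolar cycloaddition of a nitrile oxide to an alkene.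

In the transition state the reacting atoms form a ring of five atoms, and the carbonyl group on C7 is s-trans. That saddle point is one structure, but what is its barrier? From which starting point is it counted? How far apart do the possible starting points lie? How far does the figure move when the same structures go to other levels, and what happens when a continuum solvent enters?

Convention for these notes: unless the sentence names something else, read every energy as electronic energy at ωB97M-V/def2-TZVP on geometries from B3LYP-D3(BJ)/def2-SVP in the gas phase and every barrier as measured from the separated molecules. The saddle point has a barrier that comes to 10.6 kcal/mol in electronic energy above the separated molecules at ωB97M-V/def2-TZVP//B3LYP-D3(BJ)/def2-SVP in the gas phase.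

The two partners also form a complex at the reactant end of the path, and that minimum is a starting point of its own. Measured from there, the same saddle point has a barrier that comes to 17.3 kcal/mol in electronic energy above the complex of the two partners at ωB97M-V/def2-TZVP//B3LYP-D3(BJ)/def2-SVP in the gas phase. Both numbers belong to one and the same structure.

Now the gap between the two starting points, taken at the level of the geometries. Counted from the complex of the two partners the barrier in electronic energy at B3LYP-D3(BJ)/def2-SVP in the gas phase is 9.8 kcal/mol higher than counted from the separated molecules. The depth of the complex is no sharp number here: in a double-zeta basis close partners borrow each other's basis functions, and that lowers both the complex and the transition state by a few kcal/mol against the separated molecules.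

Next question: what happens when the structures stay put and only the energy method changes? One set of structures, the saddle point and the minima on both sides as optimised at B3LYP-D3(BJ)/def2-SVP, gives a barrier in electronic energy above the separated molecules in the gas phase of 5.8 kcal/mol at B3LYP-D3(BJ)/def2-SVP, 12.8 kcal/mol at B3LYP/6-31G(d), 6.0 kcal/mol at PBE0-D3(BJ)/def2-SVP, 9.7 kcal/mol at ωB97X-D/def2-SVP and 10.6 kcal/mol at ωB97M-V/def2-TZVP.

Now each shift on its own, with the geometry's level as the reference. Set against B3LYP-D3(BJ)/def2-SVP, B3LYP/6-31G(d)//B3LYP-D3(BJ)/def2-SVP raises the barrier, counted from the separated molecules, by 7.0 kcal/mol; both barriers are in electronic energy in the gas phase. Next, set against B3LYP-D3(BJ)/def2-SVP, PBE0-D3(BJ)/def2-SVP//B3LYP-D3(BJ)/def2-SVP moves the barrier, counted from the separated molecules, by 0.2 kcal/mol: the two values count as about the same; both barriers are in electronic energy in the gas phase. Last of the three, set against B3LYP-D3(BJ)/def2-SVP, ωB97X-D/def2-SVP//B3LYP-D3(BJ)/def2-SVP raises the barrier, counted from the separated molecules, by 3.9 kcal/mol; both barriers are in electronic energy in the gas phase.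

Continuum solvents come at the end, two models for each of two media. For the polar pair, the barrier, counted from the separated molecules, rises by 3.1 kcal/mol on the way from the gas phase into a conductor-like polarizable continuum model of acetonitrile, at B3LYP-D3(BJ)/def2-SVP, in electronic energy, and the barrier, counted from the separated molecules, rises by 3.1 kcal/mol on the way from the gas phase into the SMD (solvation model based on density) continuum model of acetonitrile, at B3LYP-D3(BJ)/def2-SVP, in electronic energy. For the other pair, the barrier, counted from the separated molecules, rises by 1.6 kcal/mol on the way from the gas phase into a conductor-like polarizable continuum model of toluene, at B3LYP-D3(BJ)/def2-SVP, in electronic energy, and the barrier, counted from the separated molecules, rises by 2.8 kcal/mol on the way from the gas phase into the SMD (solvation model based on density) continuum model of toluene, at B3LYP-D3(BJ)/def2-SVP, in electronic energy.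

Where does the step lead?

The step has a reaction energy that comes to -22.0 kcal/mol in electronic energy between the minima at the two ends of the path at B3LYP-D3(BJ)/def2-SVP in the gas phase.

The path ends with a reaction energy that comes to -35.1 kcal/mol in electronic energy between the minima at the two ends of the path at ωB97M-V/def2-TZVP//B3LYP-D3(BJ)/def2-SVP in the gas phase.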